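In `CC(N)([C:9](N)=[O:6])[CH2:1][OH:2]>>CC(N)([CH:9](N)[OH:6])[CH:1]=[O:2]`, what actually changes, and what barrier does this step carry?

Two bonds have to be made, C9-H1 and O6-H2, and two have to be broken, C1-H1 and O2-H2. The bonds that change in this step: a carbon-hydrogen bond forms, a hydrogen-oxygen bond forms, a carbon-hydrogen bond breaks, a hydrogen-oxygen bond breaks, a carbon-oxygen single bond becomes a double bond and a carbon-oxygen double bond becomes a single bond; the members of its class, steps that start from one molecule, drawn from two public data sets and recomputed here, share this pattern. Membership goes by the changing bonds and by which of them share an atom, not by what else the molecule bears; the largest member has 10 non-hydrogen atoms.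

Now the molecule as drawn. The reactant has a central carbon bearing a methyl group, an amino group and two further groups, one at each reacting end. One of these is a primary amide: C9 carries an amino group and is double-bonded to O6. The other is a primary alcohol: C1 carries H1, a second hydrogen and O2, and O2 carries H2. Hydrogen H1 passes from carbon C1 to carbon C9, and H2 passes from oxygen O2 to oxygen O6. At the saddle point the reacting atoms C1, H1, C9, O6, H2 and O2 form a ring of six atoms. C1-O2 rises to a double bond, and C9-O6 drops to a single bond. The product is an aldehyde at C1, and C9 now bears the former H1, its amino group and a hydroxyl group made of O6 and the former H2.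

Barriers from the minimum at the reactant end of the path, in electronic energy, in the gas phase, on geometries optimised at B3LYP-D3(BJ)/def2-SVP. This step's barrier is 69.1 kcal/mol at M06-2X/def2-TZVP and 68.2 kcal/mol at ωB97M-V/def2-TZVP: it moves by -0.9 kcal/mol. Over 80 steps of the class, computed alike, that change has a median of -0.9 kcal/mol; its middle eight tenths run from -1.5 kcal/mol to -0.3 kcal/mol: this step lies inside that span. What carries over to a next step computed alike is the barrier at M06-2X/def2-TZVP plus the class's median, with an allowance of 0.6 kcal/mol, as an estimate of the barrier at ωB97M-V/def2-TZVP: it held in eight of ten or more of these steps. If nothing is added, this step's barrier at M06-2X/def2-TZVP is 0.9 kcal/mol off the one at ωB97M-V/def2-TZVP; once the median is added the distance is 0.0 kcal/mol (the sum: 68.2 kcal/mol): within the allowance. This step is one of the 80 steps counted.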